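The forecaster thought of the two structures as one event, to be read as a whole. As drawn, the event is `C[C@@H:9](c1cccc(C(F)(F)F)c1)[OH:8].FC[CH:7]=[O:4]>>C[C:9](c1cccc(C(F)(F)F)c1)=[O:8].FC[CH2:7][OH:4]`. As drawn, from left to right, this step is an uncatalysed transfer of two hydrogens from an alcohol to a carbonyl group. Partner A is `C[C@H:9]([OH:8])c1cccc(C(F)(F)F)c1`, which bears H9, H8, O8 and C9, and partner B is `[O:4]=[CH:7]CF`, which bears O4 and C7.

What can be read off before any calculation? In partner A, C9 carries H9, O8, a methyl group and an aryl ring with a trifluoromethyl group on it, and O8 carries H8. In partner B, C7 is doubly bonded to O4 and joined to a carbon that bears fluorine. H9 has to leave C9 for C7, and H8 has to leave O8 for O4. Two bonds form, H9-C7 and H8-O4, and two break, H9-C9 and O8-H8. C9-O8 rises to a double bond, and C7-O4 drops to a single bond.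

How would someone holding only these structures reason from there? The forecaster pictured both hydrogens moving in one concerted step through a cyclic arrangement. It reasoned that two bonds breaking while two form, with a hydride in flight between two carbons, should make for a hard passage. The absence of any metal or acid should offer no relief. The forecaster judged the benzylic alcohol a reasonable source of hydride. It argued that the aryl ring and the methyl group should stabilise positive character at C9. The trifluoromethyl group was thought to weaken that help slightly. The forecaster reasoned that the fluorine should make C7 more electrophilic. It concluded that the barrier should fall somewhat below that of simple alcohol and aldehyde pairs.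

Where on the path should the saddle point lie? The forecaster expected a secondary alcohol and an electron-poor aldehyde to go modestly downhill to a conjugated aryl ketone and a primary alcohol. It inferred that the transition state should sit near the middle of the path.

And the lengths? The forecaster expected H9-C9 to be clearly stretched at the transition state. It reasoned that O8-H8 should stretch less, because H8 would move between two oxygens over a shorter distance.

Each of these claims now needs its number, and an energy means nothing until its terms are fixed: energies are given in electronic energy at B3LYP-D3(BJ)/def2-TZVP//B3LYP-D3(BJ)/def2-SVP in the gas phase and a barrier is counted from the separated molecules, unless something else is named. What is the whole step worth? The calculation has a reaction energy that comes to -9.9 kcal/mol in electronic energy between the separate, relaxed molecules of the two sides at B3LYP-D3(BJ)/def2-TZVP//B3LYP-D3(BJ)/def2-SVP in the gas phase.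

How high is the pass between the two sides? Level after level on the same structures (the saddle point and the minima on both sides, from B3LYP-D3(BJ)/def2-SVP), the barrier in electronic energy above the separated molecules in the gas phase reads 13.2 kcal/mol at B3LYP-D3(BJ)/def2-SVP, 23.1 kcal/mol at B3LYP/6-31G(d), 23.9 kcal/mol at ωB97M-V/def2-TZVP, 17.7 kcal/mol at ωB97X-D/def2-SVP and 19.3 kcal/mol at B3LYP-D3(BJ)/def2-TZVP. The blind forecast of 33.0 kcal/mol for the barrier in electronic energy above the separated molecules at B3LYP-D3(BJ)/def2-TZVP//B3LYP-D3(BJ)/def2-SVP in the gas phase lies 13.7 kcal/mol over the calculated value.

The geometry comes next, beginning with the carbon that gives up H9. The optimised structures run from H9-C9 at 1.11 Å at the reactant end of the path to H9-C9 at 1.37 Å at the transition state. The forecast of 1.35 Å for H9-C9 is 0.02 Å shorter than the calculated value and counts as a hit.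

What of the hydroxyl hydrogen? The path starts with O8-H8 at 0.97 Å at the reactant end of the path and reaches O8-H8 at 1.13 Å at the transition state. The forecast of 1.15 Å for O8-H8 is 0.02 Å longer than the calculated value and counts as a hit.

The arriving ends still have to be checked. The transition state has H9-C7 at 1.32 Å, and the path closes with H9-C7 at 1.11 Å at the product end of the path. On the oxygen side the transition state has H8-O4 at 1.26 Å at the transition state, and the path closes with H8-O4 at 0.97 Å at the product end of the path.

Distances leave charge and bonding unanswered, and both need a definition: charges are IAO charges and bond orders are Wiberg bond orders in the IAO basis, at B3LYP-D3(BJ)/def2-SVP. Does charge pass between the partners on the way up? Partner A has given up 0.25 e of charge at the transition state, and partner B has taken up 0.25 e of charge at the transition state.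

Which of the bonds being lost keeps the greater share of its bonding? The bond order of H9-C9 at the transition state, 0.43, is smaller than that of O8-H8, 0.50. Which of the new bonds holds the greater share so far? The bond order of H9-C7 at the transition state, 0.48, is larger than that of H8-O4, 0.37.

A bond order alone gives no position, so each bond has to be measured against its own full change. H9-C9 has made 53% of its change in bond order at the transition state, and H9-C7 has made 51% of its change in bond order. H9-C9 and H9-C7 are about equally far along at the transition state. For the hydrogen moving between the oxygens, O8-H8 has made 40% of its change in bond order at the transition state, and H8-O4 has made 41% of its change in bond order. At the transition state, H8-O4 and O8-H8 are about equally far along.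

One question of balance remains across the four bonds: the four forming and breaking bonds have made 46% of their change in bond order on average at the transition state, with a synchronicity of 0.92 at the transition state. On where the saddle point sits along the path: the blind forecast that the transition state would be central holds: the transition state is central.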